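Let us put the reactant end of the path on the board: `O=[S:5]1(=O)[CH2:9][CH:7]=[CH:8][C@H:6]1F`. We read round the ring. S5 is bonded to C9, C9 to C7, C7 to C8, C8 to C6, and C6 back to S5, so five atoms make up the ring. S5 carries two oxygens, C9 is a methylene, C7-C8 is the one carbon-carbon double bond in the ring, and C6 bears the fluorine. The two carbons bound to sulfur are therefore C9 and C6, one plain and one carrying the halogen.

Now we write the other side of the arrow: sulfur dioxide, `O=[S:5]=O`, and the diene `F/[CH:6]=[CH:8]\[CH:7]=[CH2:9]`. The four carbons stay joined as one chain, and the fluorine stays on C6. Sulfur leaves with both of its oxygens. Two bonds break, C9-S5 and C6-S5. C9-C7 rises to a double bond, C8-C6 rises to a double bond, and C7-C8 drops to a single bond.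

That leaves us with three things to ask of the path. How high is the barrier? Where on the path does the transition state lie? And do C9-S5 and C6-S5 change together or one after the other?

We need two conventions on the board. For all that comes, unless something else is named, an energy here is an electronic energy at B3LYP-D3(BJ)/def2-SVP in the gas phase, and a barrier is counted from the minimum at the reactant end of the path. Where we speak of bonds, bond orders are Wiberg bond orders in the IAO basis.

Now we walk along the path with a finger on the two bonds to S5, and we make a stop on the climb. 24% into the stretch of the path in which the bonds change, the electronic energy at B3LYP-D3(BJ)/def2-SVP in the gas phase stands at 11.9 kcal/mol above the minimum at the reactant end of the path; C9-S5 is 2.01 Å long (bond order 0.61), C6-S5 is 2.12 Å long (0.53).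

Next we go looking for the top of the path. Where do we find it? The transition state lies at 46% of the stretch of the path in which the bonds change, and judged by how far the bond changes have come, the transition state is central. The climb to that saddle point comes out as a 17.5 kcal/mol barrier in electronic energy above the minimum at the reactant end of the path at B3LYP-D3(BJ)/def2-SVP in the gas phase. Beside it we write a 31.9 kcal/mol barrier in electronic energy above the minimum at the reactant end of the path at ωB97M-V/def2-TZVP//B3LYP-D3(BJ)/def2-SVP in the gas phase.

Back to our third question, and to the two bonds taken one at a time. C9-S5 reaches half of its change at 48% of the stretch of the path in which the bonds change, and C6-S5 reaches half of its change at 43% of that stretch. For the path as a whole, along the path the bonds change in one stage.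

We walk on to the product end of the stretch. What remains there between the sulfur and the two carbons it once held? 100% into the stretch of the path in which the bonds change, the electronic energy at B3LYP-D3(BJ)/def2-SVP in the gas phase stands at 1.3 kcal/mol above the minimum at the reactant end of the path; C9-S5 is 2.78 Å long (bond order 0.07), C6-S5 is 2.86 Å long (0.03).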